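`c1cc([C:9]([C:5]2=[C:6]([CH3:4])CCCC2)=[O:3])ccn1`

What happens to this hydrogen shift when the 4-pyridyl group on C9 is replaced by an acetoxymethyl group?

Let us begin with the drawing of the 4-pyridyl member: `c1cc([C:9]([C:5]2=[C:6]([CH3:4])CCCC2)=[O:3])ccn1>>c1cc(/[C:9](=[C:5]2\CCCC[C:6]2=[CH2:4])[OH:3])ccn1`. C9 carries the carbonyl oxygen O3 and the 4-pyridyl ring, and it is also bonded to C5. C5 is double-bonded to C6 in the ring, and C6 carries the methyl carbon C4. H4 moves from C4 to O3: H4-C4 breaks and H4-O3 forms. C5-C9 and C4-C6 rise to double bonds, while C6-C5 and C9-O3 drop to single bonds. The other member, `CC(=O)OC[C:9](=[O:3])[C:5]1=[C:6]([CH3:4])CCCC1`, has the same frame with an acetoxymethyl group on C9. The change therefore sits on C9, right next to O3, the atom that receives H4.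

What would one guess from these structures alone? The forecaster reasoned that conjugation with the 4-pyridyl ring would stabilise the reactant ketone. It reasoned that the ring nitrogen would pull electron density from the carbonyl and leave O3 less eager to accept H4. The forecaster expected part of that conjugation to be lost on the way to the transition state. The forecaster pictured the acetoxymethyl group as pulling only inductively through one carbon, and it expected less reorganisation on the way to the transition state. The forecaster concluded that the acetoxymethyl member would have the lower barrier, and it guessed a size for the gap.

Unless something else is named, barriers are counted from the reactant at its lowest located minimum and given in electronic energy, in the gas phase, at ωB97M-V/def2-TZVP//B3LYP-D3(BJ)/def2-SVP. The blind forecast that the acetoxymethyl member would have the lower barrier holds: the barrier in electronic energy above the reactant at its lowest located minimum at ωB97M-V/def2-TZVP//B3LYP-D3(BJ)/def2-SVP in the gas phase for the 4-pyridyl member, 33.0 kcal/mol, is higher than that for the acetoxymethyl member, 31.7 kcal/mol. On the size of the gap, the blind forecast of 2.0 kcal/mol for the gap by which the acetoxymethyl member would lie below the other, both barriers taken in electronic energy above the reactant at its lowest located minimum at ωB97M-V/def2-TZVP//B3LYP-D3(BJ)/def2-SVP in the gas phase, came out 0.7 kcal/mol too large, which counts as a hit. Written as one difference, the barrier in electronic energy above the reactant at its lowest located minimum at ωB97M-V/def2-TZVP//B3LYP-D3(BJ)/def2-SVP in the gas phase of the 4-pyridyl member lies 1.3 kcal/mol above that of the acetoxymethyl member.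

Now take each transition state in turn, beginning with the two bonds at H4. Charges are IAO charges and bond orders are Wiberg bond orders in the IAO basis, at B3LYP-D3(BJ)/def2-SVP. At the transition state of the 4-pyridyl member, H4-C4 and H4-O3 are about equally far along. At the transition state of the acetoxymethyl member, H4-C4 and H4-O3 are about equally far along. Along the path, the transition state is central in both members. Turning to the reacting atoms and the bonds as a whole, the two members are about the same in the mean share of their change in bond order that the two forming and breaking bonds have made, the charge on H4, the charge on C4, the charge on O3 and the synchronicity, all at the transition state.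

Where does each step end? The reaction energy in electronic energy between the reactant and the product, each at its lowest located minimum at ωB97M-V/def2-TZVP//B3LYP-D3(BJ)/def2-SVP in the gas phase for the acetoxymethyl member, 11.5 kcal/mol, is lower than that for the 4-pyridyl member, 14.9 kcal/mol. Finally, the barrier in electronic energy above the reactant at its lowest located minimum at B3LYP-D3(BJ)/def2-SVP in the gas phase for the acetoxymethyl member, 28.7 kcal/mol, and that for the 4-pyridyl member, 29.3 kcal/mol, are about the same.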